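In `COC(=O)[N-:4]/[N+:9](C)=[N:6]/C.COC(=O)[CH:5]=[CH2:1]>>COC(=O)[N:4]1[N:9](C)[N:6](C)[C@H:5](C(=O)OC)[CH2:1]1`, a methoxycarbonyl group sits directly on N4 of one partner and another sits directly on C5 of the other, while methyl groups stand on N9 and N6. The step drawn here, read from left to right, is a 1,3-dipolar cycloaddition of an azimine to an alkene. The azimine `C/[N:6]=[N+:9](\C)[N-:4]C(=O)OC` is an open chain of three nitrogens, N4, N9 and N6. N4 at one end carries the formal negative charge and is bonded to the carbonyl carbon of its methoxycarbonyl group. N9 in the middle carries the formal positive charge, and N6 at the other end is joined to N9 by a double bond. The alkene `[CH2:1]=[CH:5]C(=O)OC` is methyl acrylate: C5 holds one hydrogen and the methoxycarbonyl group, and C1 is a methylene end with two hydrogens. The product `COC(=O)[C@@H:5]1[CH2:1][N:4](C(=O)OC)[N:9](C)[N:6]1C` is one neutral molecule, a saturated ring of five atoms with three nitrogens in a row and two carbons. Two bonds are new there: N6-C5 joins the methyl-bearing end nitrogen to the carbon with the methoxycarbonyl group, and N4-C1 joins the other end nitrogen to the methylene end. N6-N9 drops to a single bond, C5-C1 drops to a single bond, and the formal charges on N4 and N9 are gone from the drawing. C5, now bonded to N6, C1, its hydrogen and its methoxycarbonyl group, is a stereocentre, and the drawing gives it one configuration. Only the level of the energy changes: the geometries are those of B3LYP-D3(BJ)/def2-SVP; electronic energies in the gas phase are used throughout; each reaction energy is taken between the separate, relaxed molecules of the two sides. This step's reaction energy is -41.4 kcal/mol at M06-2X/def2-TZVP and -42.6 kcal/mol at ωB97M-V/def2-TZVP: a shift of -1.2 kcal/mol. Over 232 counted steps of this class, the shift has a median of -2.1 kcal/mol, eight of ten from -2.6 kcal/mol to -1.2 kcal/mol; among those counted, this step lies at the upper end of that span. With a further step of this class in hand, take 2.1 kcal/mol off the value at M06-2X/def2-TZVP, and the result estimates its reaction energy at ωB97M-V/def2-TZVP, usually to within 0.9 kcal/mol (how far the span above reaches from its median); what the margin covers is the shift's spread among the counted steps, not the error of either level. For this step the rule yields -41.4 kcal/mol less 2.1 kcal/mol, that is -43.5 kcal/mol; the calculation at ωB97M-V/def2-TZVP has -42.6 kcal/mol, a gap of 0.9 kcal/mol, inside the margin.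

How often such an estimate holds was counted on some computed cases of the class; for further cases it may hold less often.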